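Two bonds have to be made in `N#Cc1cccc([N:4]=[N+:1]=[N-:5])c1.O=C1OC[CH:8]=[CH:7]1>>N#Cc1cccc([N:4]2[N:1]=[N:5][C@H:7]3C(=O)OC[C@@H:8]23)c1`: N4-C8 and N5-C7. No bond has to be cut entirely: C8-C7 drops to a single bond, and N4-N1 drops to a single bond. In the left-hand partner, the chain N4, N1, N5 is attached through N4 to an aromatic ring, with a cyano group in the meta position to it; N1 carries the formal positive charge and N5 the formal negative one. In the right-hand partner, C8 and C7 form the double bond of a five-membered ring that also holds the ester group: C7 is bonded to the carbonyl carbon, and C8 to the methylene carbon that carries the ring oxygen. The new bonds join the two ends of the chain to the two ends of the double bond, so a new five-membered ring closes, made of N4, N1, N5, C7 and C8, which shares C8-C7 with the ring of the right-hand partner. N1 stands in the middle of the chain and forms neither new bond.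

The step drawn here, read from left to right, is a 1,3-dipolar cycloaddition of an azide to an alkene.

Bond orders are Wiberg bond orders in the IAO basis. The setting, unless another is named: electronic energy, B3LYP-D3(BJ)/def2-SVP, the gas phase, with a barrier measured from the complex of the two partners. Along the path, the pairs of atoms to follow are N4 with C8 and N5 with C7. The point at 24% of the stretch of the path in which the bonds change has an electronic energy at B3LYP-D3(BJ)/def2-SVP in the gas phase of 18.3 kcal/mol above the complex of the two partners, with 2.30 Å for N4-C8 (bond order 0.15), 2.39 Å for N5-C7 (0.13).

Where does the transition state lie on this path? The transition state lies at 47% of the stretch of the path in which the bonds change. How high does it stand? The calculation gives a 22.5 kcal/mol barrier in electronic energy above the complex of the two partners at B3LYP-D3(BJ)/def2-SVP in the gas phase. Beside it stands a 26.2 kcal/mol barrier in electronic energy above the complex of the two partners at ωB97M-V/def2-TZVP//B3LYP-D3(BJ)/def2-SVP in the gas phase. Which of the two forming bonds has come further at this saddle point? N4-C8 and N5-C7 are about equally far along at the transition state. How far along their way do the two forming bonds stand there? Early or late is judged here by the bond orders: on average the two forming bonds have come 38% of their way at the transition state (early under 40%, late over 60%), which makes it early; the place on the way, in per cent of the stretch, is a second measure.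

Do N5-C7 and N4-C8 change together or one after the other? Along the path N5-C7 and N4-C8 change together. At which point of the stretch is each of them half changed? N4-C8 is half changed at 56% of the stretch of the path in which the bonds change, and N5-C7 is half changed at 56% of that stretch. The path runs in one stage.

Beyond the transition state, the same pairs of atoms stay in view: N4 with C8, N5 with C7. The point at 97% of the stretch of the path in which the bonds change has an electronic energy at B3LYP-D3(BJ)/def2-SVP in the gas phase of 5.9 kcal/mol below the complex of the two partners, with 1.57 Å for N4-C8 (bond order 0.90), 1.57 Å for N5-C7 (0.92). From the point at 97% of that stretch the energy has 8.1 kcal/mol yet to fall to the minimum at the product end of the path. The step as a whole has a -14.0 kcal/mol reaction energy in electronic energy between the minima at the two ends of the path at B3LYP-D3(BJ)/def2-SVP in the gas phase.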